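`C[C:7]#[CH:2].C1CCC([S:5][OH:6])C1>>C[C:7](=[CH2:2])[S@:5](C1CCCC1)=[O:6]`

`C[C:7]#[CH:2].CC(C)[S:5][OH:6]>>CC(C)[S@@:5]([C:7](C)=[CH2:2])=[O:6]`

The two reactions shown share their class: either one, taken from left to right as drawn, is a syn addition of a sulfenic acid to an alkyne over five centres, giving the vinyl sulfoxide.

Same in both: two molecules stand on the left-hand side and one on the right-hand side. On the left there is the alkyne, with C2 as its terminal carbon and C7 as the carbon that carries the methyl group, plus a sulfenic acid, in which S5 bears O6 and O6 bears H6. On the right there is the vinyl sulfoxide. The bond changes are shared by both members: C2-H6 forms, C7-S5 forms, and O6-H6 breaks. On the right, then, the former H6 sits on C2 and S5 sits on C7. C2-C7 is drawn triple on the left and double on the right. The sulfur-oxygen bond is drawn single on the left and double on the right. One thing differs, the group on S5: the cyclopentyl member has a cyclopentyl group there, and the isopropyl member has an isopropyl group. On both sides of each reaction the group is bonded directly to S5, so it sits on an atom whose bonds change. On the right, its attachment carbon is two bonds from C7.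

Reactants and products keep the structures optimised at B3LYP-D3(BJ)/def2-SVP, where their harmonic frequencies are computed as well; only the kind of energy changes; level and medium stay B3LYP-D3(BJ)/def2-SVP and the gas phase; either member's reaction energy is a difference between the separate, relaxed molecules of the two sides: right-hand side less left-hand side; a difference of 1.0 kcal/mol or less is too close to call; above that, the lower reaction energy is the more negative or less positive one; free energy is meant at 298.15 K, with each molecule as an ideal gas at 1 atm; where two molecules become one, the free motion of two is traded for vibration in one, and the entropy so lost puts the reaction energy in free energy above the electronic one.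

In electronic energy, -27.5 kcal/mol is computed as the reaction energy of the cyclopentyl member, -26.8 kcal/mol as that of the isopropyl member, 0.7 kcal/mol from each other: no lower member is named.

Taken in free energy, the reaction energy is -13.9 kcal/mol in the cyclopentyl member's case and -12.5 kcal/mol in the isopropyl member's, so that the cyclopentyl member lies 1.4 kcal/mol lower.

Subtracting the cyclopentyl member's reaction energy from the isopropyl member's gives the energy of a formal exchange: the isopropyl member's reaction forwards, the cyclopentyl member's backwards.

The shifts from electronic energy to free energy are +13.6 kcal/mol (the cyclopentyl member) and +14.3 kcal/mol (the isopropyl member); the difference reads +0.7 kcal/mol in electronic energy and +1.4 kcal/mol in free energy and so changes by 0.7 kcal/mol.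

For this class the count runs over 217 pairs, which draw on 172 reactions: the median sizes are 14.9 kcal/mol for the shift of a reaction energy and 0.4 kcal/mol for the change of a difference; in eight pairs out of ten the change stays at 0.8 kcal/mol or less; ranking is possible in electronic energy for 144 pairs: in free energy the ranking comes out the same in 135, opposite in none, too close to call in 9; this pair was itself counted.

For a pair of the class that was not counted, estimate the difference in free energy by the one in electronic energy; eight times out of ten the two lie within 0.8 kcal/mol; the ranking is kept in 135 of 144 ranked pairs; single reaction energies are shifted at least twice as much, 14.9 kcal/mol against 0.4 kcal/mol in the median; the 0.8 kcal/mol reflects how the differences scatter, not how accurate the harmonic treatment is.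

Carried over unchanged, this pair's difference would be off by 0.7 kcal/mol, within the 0.8 kcal/mol allowed; in electronic energy no lower member can be named, while in free energy the cyclopentyl member lies lower.

How often such an estimate holds was counted on some computed cases of the class; for further cases it may hold less often.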